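In `N#CC[N:5]=[N+:3]=[N-:8].Fc1ccccc1[C:9]#[CH:7]>>N#CC[n:5]1[n:3][n:8][cH:7][c:9]1-c1ccccc1F`, the azide chain runs N5, N3, N8: N5 carries a methylene group that bears a cyano group, N3 stands in the middle with the formal positive charge, and N8 is the terminal nitrogen with the formal negative charge. On the other partner, the triple bond C9-C7 has a hydrogen on C7 and an aromatic ring on C9, and that ring bears fluorine on the carbon next to the one joined to C9. Two bonds form, N5-C9 and N8-C7. The product holds a five-membered ring of three nitrogen atoms and two carbon atoms, with the cyano-bearing methylene group and the fluorinated aromatic ring on neighbouring ring atoms. As drawn, from left to right, this step is a 1,3-dipolar cycloaddition of an azide to an alkyne.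

The saddle point and the minima on both sides were optimised at B3LYP-D3(BJ)/def2-SVP; every other level here is a single point on those geometries. How high does that saddle point lie above the separated molecules? How far does the number differ from one level to the next, and in which direction? And what separates the two sides of the step in energy? Here the level is B3LYP-D3(BJ)/def2-SVP in the gas phase, energies are told in electronic energy and a barrier is measured from the separated molecules, save where something else is named.

The shifts come ahead of the barriers. One level keeps the functional and changes the basis set alone. Going from B3LYP-D3(BJ)/def2-SVP to B3LYP-D3(BJ)/def2-TZVP//B3LYP-D3(BJ)/def2-SVP, in electronic energy in the gas phase, raises the barrier, counted from the separated molecules, by 3.7 kcal/mol. The next level brings in another functional on that same basis set. Going from B3LYP-D3(BJ)/def2-SVP to PBE0-D3(BJ)/def2-TZVP//B3LYP-D3(BJ)/def2-SVP, in electronic energy in the gas phase, raises the barrier, counted from the separated molecules, by 3.0 kcal/mol. The remaining level changes functional and basis set in one move. Going from B3LYP-D3(BJ)/def2-SVP to ωB97X-D/6-311+G(d,p)//B3LYP-D3(BJ)/def2-SVP, in electronic energy in the gas phase, raises the barrier, counted from the separated molecules, by 5.1 kcal/mol.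

Now the barriers themselves, from the geometry's own level onward in the same order. The barrier in electronic energy above the separated molecules in the gas phase, always with the saddle point and the minima on both sides as optimised at B3LYP-D3(BJ)/def2-SVP, comes to 11.6 kcal/mol at B3LYP-D3(BJ)/def2-SVP, 15.3 kcal/mol at B3LYP-D3(BJ)/def2-TZVP, 14.6 kcal/mol at PBE0-D3(BJ)/def2-TZVP and 16.7 kcal/mol at ωB97X-D/6-311+G(d,p).

The two ends of the step remain, taken in that order of levels once again. The calculation gives a reaction energy of -75.2 kcal/mol at B3LYP-D3(BJ)/def2-SVP in the gas phase, in electronic energy, between the separate, relaxed molecules of the two sides. Beside it stands a reaction energy of -66.5 kcal/mol at B3LYP-D3(BJ)/def2-TZVP//B3LYP-D3(BJ)/def2-SVP in the gas phase, in electronic energy, between the separate, relaxed molecules of the two sides. The next value is a reaction energy of -77.0 kcal/mol at PBE0-D3(BJ)/def2-TZVP//B3LYP-D3(BJ)/def2-SVP in the gas phase, in electronic energy, between the separate, relaxed molecules of the two sides. The series closes with a reaction energy of -75.9 kcal/mol at ωB97X-D/6-311+G(d,p)//B3LYP-D3(BJ)/def2-SVP in the gas phase, in electronic energy, between the separate, relaxed molecules of the two sides.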